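Two bonds have to be made in `Cl[C:3]1=[CH:5][CH:8]=[CH:1]CC1.CC(=O)[C:4]#[CH:6]>>CC(=O)[C:4]1=[CH:6][C@:3]2(Cl)CC[C@H:1]1[CH:8]=[CH:5]2`, C3-C6 and C1-C4. C3 carries the chlorine and sits in the six-membered ring of the left-hand molecule, and C1 is the other end of the four-carbon stretch C3, C5, C8, C1. On the other partner, C4 carries the acetyl group and C6 carries a hydrogen. No bond is drawn as breaking outright, but the drawn double bonds have to move around the ring: C3-C5 drops to a single bond, C8-C1 drops to a single bond, and C5-C8 rises to a double bond. C6-C4 is drawn triple on the left and double on the right. In the product, C3 and C1 are bridgeheads, tied to each other by three two-carbon bridges. At the saddle point the reacting atoms form a ring of six atoms.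

The step drawn here, read from left to right, is a Diels-Alder reaction with an alkyne as the dienophile. Turning an acyl group about its bond to the alkyne carbon can give more than one saddle point, and only one of them is given here, so its barrier is not shown to be the lowest; in a check of twelve reactions of ester and ketone alkynes (b3lyp-d3bj with def2-svp, three starts each, one group turned) two or three were found, the next about as high as the lowest on ten.

The saddle point and the minima on both sides were optimised at B3LYP-D3(BJ)/def2-SVP, and every other level used here is a single point on those structures. How high is the barrier for this step, and how far does that number differ from one level to the next? What does the energy of the whole reaction come to at each level? The level is B3LYP-D3(BJ)/def2-SVP in the gas phase, the energies are given in electronic energy and a barrier is counted from the separated molecules, unless something else is named.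

The first change swaps the basis set and keeps the method. For this one, with B3LYP-D3(BJ)/def2-SVP as the reference, B3LYP-D3(BJ)/def2-TZVP//B3LYP-D3(BJ)/def2-SVP gives a barrier, counted from the separated molecules, that is 3.8 kcal/mol higher, in electronic energy in the gas phase. The next two levels change method and basis set at once. For the first of them, with B3LYP-D3(BJ)/def2-SVP as the reference, M06-2X/6-311+G(d,p)//B3LYP-D3(BJ)/def2-SVP gives a barrier, counted from the separated molecules, that is 5.0 kcal/mol higher, in electronic energy in the gas phase. For the second, with B3LYP-D3(BJ)/def2-SVP as the reference, M06-2X/def2-TZVP//B3LYP-D3(BJ)/def2-SVP gives a barrier, counted from the separated molecules, that is 6.9 kcal/mol higher, in electronic energy in the gas phase. The last two levels keep the basis set of the reference and change the method. In the first of these, with B3LYP-D3(BJ)/def2-SVP as the reference, PBE0-D3(BJ)/def2-SVP//B3LYP-D3(BJ)/def2-SVP gives a barrier, counted from the separated molecules, that is 1.9 kcal/mol lower, in electronic energy in the gas phase. In the second, with B3LYP-D3(BJ)/def2-SVP as the reference, ωB97X-D/def2-SVP//B3LYP-D3(BJ)/def2-SVP gives a barrier, counted from the separated molecules, that is 5.5 kcal/mol higher, in electronic energy in the gas phase.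

Now to the height of the climb itself. Level after level on the same structures (the saddle point and the minima on both sides, from B3LYP-D3(BJ)/def2-SVP), the barrier in electronic energy above the separated molecules in the gas phase reads 9.9 kcal/mol at B3LYP-D3(BJ)/def2-SVP, 13.7 kcal/mol at B3LYP-D3(BJ)/def2-TZVP, 14.9 kcal/mol at M06-2X/6-311+G(d,p), 16.8 kcal/mol at M06-2X/def2-TZVP, 8.0 kcal/mol at PBE0-D3(BJ)/def2-SVP and 15.4 kcal/mol at ωB97X-D/def2-SVP.

The other end of the path is the bridged product, with both new bonds in place. Set against the two starting molecules, it comes with a reaction energy of -56.6 kcal/mol in electronic energy between the separate, relaxed molecules of the two sides at B3LYP-D3(BJ)/def2-SVP in the gas phase. Next in the row stands a reaction energy of -49.0 kcal/mol in electronic energy between the separate, relaxed molecules of the two sides at B3LYP-D3(BJ)/def2-TZVP//B3LYP-D3(BJ)/def2-SVP in the gas phase. After that comes a reaction energy of -55.3 kcal/mol in electronic energy between the separate, relaxed molecules of the two sides at M06-2X/6-311+G(d,p)//B3LYP-D3(BJ)/def2-SVP in the gas phase. The row goes on with a reaction energy of -52.5 kcal/mol in electronic energy between the separate, relaxed molecules of the two sides at M06-2X/def2-TZVP//B3LYP-D3(BJ)/def2-SVP in the gas phase. Then there is a reaction energy of -66.6 kcal/mol in electronic energy between the separate, relaxed molecules of the two sides at PBE0-D3(BJ)/def2-SVP//B3LYP-D3(BJ)/def2-SVP in the gas phase. It closes with a reaction energy of -61.5 kcal/mol in electronic energy between the separate, relaxed molecules of the two sides at ωB97X-D/def2-SVP//B3LYP-D3(BJ)/def2-SVP in the gas phase.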